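`C[N-:7][N+:2]#[C:9]C(F)(F)F.COC[C:1](C(=O)OC)=[CH2:5]`

Notes to self, reading the two partners off the drawing. In the partner with the two nitrogens, N7 carries a methyl group and the formal negative charge, N2 next to it carries the formal positive charge, and C9, at the other end of the three-atom chain, carries the trifluoromethyl group. In the other partner the double bond runs between C1 and C5. C1 carries two groups, a methoxymethyl group and a methyl ester, so it has no hydrogen. C5 is a plain methylene end with no substituent.

The reaction as drawn: `C[N-:7][N+:2]#[C:9]C(F)(F)F.COC[C:1](C(=O)OC)=[CH2:5]>>COC[C@@:1]1(C(=O)OC)[N:7](C)[N:2]=[C:9](C(F)(F)F)[CH2:5]1`

As drawn, from left to right, this step is a 1,3-dipolar cycloaddition of a nitrile imine to an alkene.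

Reading across the arrow, the methylene end C5 ends up bound to C9, the carbon with the trifluoromethyl group, and C1, with its two groups, ends up bound to N7, the nitrogen with the methyl group. So two bonds form, C9-C5 and N7-C1, and the product holds a five-membered ring made of C1, N7, N2, C9 and C5. C5-C1 drops to a single bond. C9-N2 is drawn as a triple bond on the left and as a double bond on the right. The formal charges on N7 and N2 are gone in the product, and C1 is a stereocentre there.

Now the path itself, from the reactant end. Throughout these notes, unless something else is named, an energy here is an electronic energy at B3LYP-D3(BJ)/def2-SVP in the gas phase and a barrier is counted from the complex of the two partners. Also, by bond order is meant the Wiberg bond order in the IAO basis, by charge the IAO charge.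

Look at the atoms of the two new bonds, C9 with C5 and N7 with C1. 2% into the stretch of the path in which the bonds change, the electronic energy at B3LYP-D3(BJ)/def2-SVP in the gas phase stands at 2.4 kcal/mol above the complex of the two partners; C9-C5 is 2.65 Å long (bond order 0.08), N7-C1 is 2.82 Å long (0.04).

The next thing to pin down is the top of the climb. How high is it? The step has a barrier of 3.7 kcal/mol in electronic energy above the complex of the two partners at B3LYP-D3(BJ)/def2-SVP in the gas phase. Beside it stands a barrier of 6.5 kcal/mol in electronic energy above the complex of the two partners at ωB97M-V/def2-TZVP//B3LYP-D3(BJ)/def2-SVP in the gas phase.

Where does the transition state lie? The transition state lies at 28% of the stretch of the path in which the bonds change. How far have the two forming bonds come there? At the transition state the two forming bonds stand, on average, at 18% of their change in bond order; under 40% counts as early and over 60% as late, so it is early; the per cent of the stretch measures something else, the place on the way. In the calculation the transition state has its reacting atoms in a ring of five and is s-trans: the non-reacting carbonyl group on C1 has its oxygen on the side of its bond to C1 away from the double bond C5-C1. The path has a single stage.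

Now back to C9 with C5 and N7 with C1, on the product side of the transition state. 74% into the stretch of the path in which the bonds change, the electronic energy at B3LYP-D3(BJ)/def2-SVP in the gas phase stands at 25.4 kcal/mol below the complex of the two partners; C9-C5 is 1.63 Å long (bond order 0.91), N7-C1 is 2.08 Å long (0.59).

From the point at 74% of that stretch the energy has 34.8 kcal/mol yet to fall to the minimum at the product end of the path. The calculation gives a reaction energy that comes to -60.2 kcal/mol in electronic energy between the minima at the two ends of the path at B3LYP-D3(BJ)/def2-SVP in the gas phase.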